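`C[C:5]#[N+:1][N-:7]/[C:4](C)=[N:6]/c1ccc(F)cc1`

A: C5-N6 has to be made, and no drawn bond has to break. The reaction as drawn is `C[C:5]#[N+:1][N-:7]/[C:4](C)=[N:6]/c1ccc(F)cc1>>C[c:5]1[n:1][n:7][c:4](C)[n:6]1-c1ccc(F)cc1`.

B: As drawn, from left to right, this step is a ring closure of an N-imidoyl nitrile imine to a 4H-1,2,4-triazole. Which atoms does that join?

A: Read the left side as a chain: C5, N1, N7, C4, N6, with C5 and N6 at its two ends. C5 carries a methyl group and a triple bond to N1, and N1 bears the formal plus charge. N7 bears the formal minus charge. C4 carries the second methyl group and a double bond to N6, and N6 carries the fluorophenyl ring.

B: And the right side?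

A: A five-membered ring of three nitrogen atoms and two carbon atoms, with the fluorophenyl ring on the nitrogen between the two methyl-bearing carbons.

B: What else changes in the drawing, beside C5-N6?

A: N7-C4 rises to a double bond, C4-N6 drops to a single bond and C5-N1 drops to a double bond. N1 keeps C5 and N7 as its neighbours, and N7 keeps N1 and C4.

B: Does C5-N1 stay in place?

A: Yes. C5-N1 is drawn triple on the left and stands in the ring on the right.

B: Then we can walk the path. What do we count in?

A: On the numbers, energies are given in electronic energy at B3LYP-D3(BJ)/def2-SVP in the gas phase, unless something else is named, and a barrier is counted from the minimum at the reactant end of the path. Throughout, by bond order is meant the Wiberg bond order in the IAO basis. The bond to look at is C5-N6. In the calculation, at 1% of the stretch of the path in which the bonds change the electronic energy at B3LYP-D3(BJ)/def2-SVP in the gas phase is 4.8 kcal/mol above the minimum at the reactant end of the path, with C5-N6 at 2.60 Å (bond order 0.11).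

B: Where does the transition state lie?

A: The transition state comes at 14% of the stretch of the path in which the bonds change.

B: How high is that point?

A: The climb comes out as a 5.2 kcal/mol barrier in electronic energy above the minimum at the reactant end of the path at B3LYP-D3(BJ)/def2-SVP in the gas phase. Beside it stands a 4.1 kcal/mol barrier in electronic energy above the minimum at the reactant end of the path at ωB97M-V/def2-TZVP//B3LYP-D3(BJ)/def2-SVP in the gas phase.

B: How far has the bond change come there?

A: Judged by how far the bond change has come at the transition state, 11% (under 40% early, over 60% late), the transition state is early; the per cent of the stretch says where it lies on the way, which is another measure. The path runs in one stage.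

B: Where is C5-N6 half changed?

A: C5-N6 is half changed at 55% of the stretch of the path in which the bonds change.

B: And C5-N6 at a point past that one?

A: Next, at 76% of the stretch of the path in which the bonds change the electronic energy at B3LYP-D3(BJ)/def2-SVP in the gas phase is 17.1 kcal/mol below the minimum at the reactant end of the path, with C5-N6 at 1.73 Å (bond order 0.88). The point at 76% of that stretch is not the path's end: its energy stands 34.5 kcal/mol above the minimum at the product end of the path. The step as drawn has a -51.6 kcal/mol reaction energy in electronic energy between the minima at the two ends of the path at B3LYP-D3(BJ)/def2-SVP in the gas phase. B3LYP-D3(BJ)/def2-SVP puts this step's reaction energy too high: on the same geometries ωB97M-V/def2-TZVP gives -58.9 kcal/mol.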